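Put yourself in the forecaster's seat and look at this step: `O=C1CC[N+:8](=[CH2:3])[N-:9]1.CS(=O)(=O)[C:6](C)=[CH2:5]>>CS(=O)(=O)[C@@:6]1(C)[CH2:3][N:8]2CCC(=O)[N:9]2[CH2:5]1`. The forecaster reasoned that the negatively charged N9 would be the nucleophilic end of the dipole.

The step drawn here, read from left to right, is a 1,3-dipolar cycloaddition of an azomethine imine to an alkene.

Partner A is `[CH2:3]=[N+:8]1CCC(=O)[N-:9]1`, which bears C3, N8 and N9, and partner B is `[CH2:5]=[C:6](C)S(C)(=O)=O`, which bears C5 and C6.

Read the drawing with me. C3 is doubly bonded to N8, and N8 is joined to N9 in a ring that also holds a carbonyl group. C6 bears a methyl group and the methylsulfonyl group, and C5 is a methylene end doubly bonded to C6. Which bonds change? C3-C6 and N9-C5 form, while C3-N8 and C6-C5 each drop to a single bond.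

What of the two new bonds at the transition state? The forecaster expected N9-C5 to be the shorter and more advanced of the pair. It reasoned that C3-C6 would trail because C6 would become a quaternary centre bearing both a methyl and a sulfonyl group. The forecaster judged the two termini so unlike that the transition state should be clearly asynchronous. How high a barrier? The forecaster reasoned that the two substituents on C6 would add to the cost of the step. And the look of the transition state? The forecaster concluded that one advanced bond and one trailing bond would give intermediate overall progress and a central transition state.

Now you can open the calculation. For its energies, unless something else is named, barriers are counted from the separated molecules and given in enthalpy, in the gas phase, at ωB97M-V/def2-TZVP//B3LYP-D3(BJ)/def2-SVP. This step's numbers are for its exo transition state, which lies above the endo one. How high is the climb? The calculation gives a 7.1 kcal/mol barrier at ωB97M-V/def2-TZVP//B3LYP-D3(BJ)/def2-SVP in the gas phase, in enthalpy, above the separated molecules. The blind forecast of 15.0 kcal/mol for the barrier in enthalpy above the separated molecules at ωB97M-V/def2-TZVP//B3LYP-D3(BJ)/def2-SVP in the gas phase turned out 7.9 kcal/mol too high. Across the whole step you then read a -44.0 kcal/mol reaction energy at ωB97M-V/def2-TZVP//B3LYP-D3(BJ)/def2-SVP in the gas phase, in enthalpy, between the separate, relaxed molecules of the two sides.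

Where does the energy of the transition state go? Partner A needs 12.7 kcal/mol of electronic energy to distort partner A into its transition-state shape at B3LYP-D3(BJ)/def2-SVP in the gas phase. Partner B needs 13.2 kcal/mol of electronic energy to distort partner B into its transition-state shape at B3LYP-D3(BJ)/def2-SVP in the gas phase. Against these two costs stands an electronic interaction energy of -26.0 kcal/mol between the two distorted partners at the transition state at B3LYP-D3(BJ)/def2-SVP in the gas phase. What about the frontier orbitals of the separate partners? Here, the gap from the HOMO of partner A to the LUMO of partner B at B3LYP-D3(BJ)/def2-SVP, 5.2 eV, is smaller than the gap from the HOMO of partner B to the LUMO of partner A at B3LYP-D3(BJ)/def2-SVP, 6.0 eV.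

Let us turn to the geometry. The optimised structure has C3-C6 measuring 2.24 Å at the transition state. The forecast of 2.50 Å for C3-C6 turned out 0.26 Å too long. Now the second new bond: the same structure has N9-C5 measuring 2.05 Å. The forecast of 2.10 Å for N9-C5 turned out 0.05 Å too long, which counts as a hit. For comparison, look at the finished ring, with C3-C6 measuring 1.55 Å at the product end of the path and N9-C5 measuring 1.44 Å.

Next come the electrons. Charges are IAO charges and bond orders are Wiberg bond orders in the IAO basis, at B3LYP-D3(BJ)/def2-SVP. Which way has charge moved by the saddle point? Partner A has given up 0.10 e of charge at the transition state, and partner B has taken up 0.10 e of charge at the transition state.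

And how far have the bonds come? The forming pair shows C3-C6 with a bond order of 0.37 at the transition state and N9-C5 with a bond order of 0.43. On the two bonds drawn double in the reactants you read C3-N8 with a bond order of 1.39 and C6-C5 with a bond order of 1.43. As for the forming pair again, C3-C6 has made 37% of its change in bond order, and N9-C5 has made 42% of its change in bond order. The transition state is thus less asynchronous than the forecaster expected. The two forming bonds have made 40% of their change in bond order on average. The blind forecast that the transition state would be central does not hold: this is an early transition state.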